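Question: for the addition of `CC(C)N=[N+]=[N-]` to `C/C=C/C=O`, follow the changing bonds along the computed path and say where the transition state lies and what the barrier is.

Start at the reactant end, with both molecules still as drawn. In labelled form the whole change is `CC(C)[N:4]=[N+:1]=[N-:5].C/[CH:8]=[CH:7]/C=O>>CC(C)[N:4]1[N:1]=[N:5][C@@H:7](C=O)[C@@H:8]1C`. The azide `CC(C)[N:4]=[N+:1]=[N-:5]` carries its isopropyl group on N4; N1 is the central nitrogen with the formal positive charge, and N5 is the terminal nitrogen with the formal negative charge. The aldehyde `C/[CH:8]=[CH:7]/C=O` has a carbon-carbon double bond between C8 and C7. C8 bears the methyl group, and C7 bears the formyl group. In the product `CC(C)[N:4]1[N:1]=[N:5][C@@H:7](C=O)[C@@H:8]1C` these five labelled atoms make up a ring of five members, so two bonds form. N4-C8 forms between the substituted nitrogen and the methyl-bearing carbon. N5-C7 forms between the terminal nitrogen and the carbon next to the formyl group. Inside the aldehyde, C8-C7 drops to a single bond. In the drawn azide, N4-N1 drops to a single bond as well, while the formal charges on N1 and N5 are gone in the product. At the transition state the reacting atoms form a ring of five atoms, and the formyl group is s-cis to the reacting C8-C7 double bond.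

Three things are open. Where do N4, C8, N5 and C7 stand at the two ends of the stretch in which the bonds change? Where in that stretch does the transition state lie? How high is the barrier, and does the path pass through any stop on the way?

Two conventions are needed to go on. On the bonds, by bond order is meant the Wiberg bond order in the IAO basis. On the energies, barriers are counted from the complex of the two partners; unless something else is named they are given in electronic energy, in the gas phase, at B3LYP-D3(BJ)/def2-SVP.

Look now at the two nitrogen-carbon contacts near the start of the stretch. 4% into the stretch of the path in which the bonds change, the electronic energy at B3LYP-D3(BJ)/def2-SVP in the gas phase stands at 6.9 kcal/mol above the complex of the two partners; N4-C8 is 2.40 Å long (bond order 0.09), N5-C7 is 2.73 Å long (0.04).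

The next thing to look for is the top of the profile. According to the calculation, the transition state comes at 43% of the stretch of the path in which the bonds change, and judged by how far the bond changes have come, the transition state is early. The climb to that point comes out as a 15.4 kcal/mol barrier in electronic energy above the complex of the two partners at B3LYP-D3(BJ)/def2-SVP in the gas phase. On the same geometries, the second method gives an 18.6 kcal/mol barrier in electronic energy above the complex of the two partners at ωB97M-V/def2-TZVP//B3LYP-D3(BJ)/def2-SVP in the gas phase.

How far along the stretch does each new bond reach the midpoint of its change? For the bond at the methyl-bearing carbon, N4-C8 is half changed at 47% of the stretch of the path in which the bonds change. For the bond at the carbon next to the formyl group, N5-C7 is half changed at 60% of that stretch.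

As for stops on the way, the path runs in one stage.

What remains is the product end, where the ring is to be inspected at the same two contacts. 99% into the stretch of the path in which the bonds change, the electronic energy at B3LYP-D3(BJ)/def2-SVP in the gas phase stands at 12.6 kcal/mol below the complex of the two partners; N4-C8 is 1.50 Å long (bond order 0.93), N5-C7 is 1.61 Å long (0.90).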